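A: The step as drawn is `C/[N:9]=[C:8](\C#N)[N-:5][N+:2]#[C:3]c1ccccc1>>C[n:9]1[c:8](C#N)[n:5][n:2][c:3]1-c1ccccc1`. One bond has to form, C3-N9, and no bond breaks.

B: What kind of step is that?

A: As drawn, from left to right, this step is a ring closure of an N-imidoyl nitrile imine to a 4H-1,2,4-triazole.

B: Which groups sit on the reacting atoms?

A: N9 carries the methyl group and is drawn double to C8, which bears the cyano group. C3 carries the phenyl ring and is drawn triple to N2. N2 has the formal plus charge, and N5, between N2 and C8, has the formal minus charge. The product ring has five atoms and carries no formal charge.

B: The new bond joins the two ends of the chain N9, C8, N5, N2, C3. The ring also takes in N5-C8, C3-N2 and C8-N9. What separates C3 from N9 at the saddle point?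

A: The optimised structures have a C3-N9 distance of 2.45 Å at the transition state, against a C3-N9 distance of 1.37 Å at the product end of the path. For the bonding, the bond orders are of Wiberg's kind, in the IAO basis and the charges are IAO charges.

B: How far has C3-N9 come at the saddle point?

A: The new bond stands at a C3-N9 bond order of 0.20 at the transition state, and C3-N9 stands at 12% of its change in bond order.

B: And the three ring bonds?

A: The calculation finds an N5-C8 bond order of 1.17, a C3-N2 bond order of 2.21 and a C8-N9 bond order of 1.66.

B: Where does that place the saddle point between the two ends?

A: This is an early transition state.

B: Does either end of the new bond take up charge on the way there?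

A: In the calculation we have C3 with a charge of 0.11 e at the reactant end of the path and C3 with a charge of 0.17 e at the transition state. Beside them stand N9 with a charge of -0.32 e at the reactant end of the path and N9 with a charge of -0.31 e at the transition state.

B: Is there an intermediate along the way?

A: The path has a single stage.

B: How high is the barrier?

A: For the energies, the setting, unless another is named: electronic energy, B3LYP-D3(BJ)/def2-SVP, the gas phase, with a barrier measured from the minimum at the reactant end of the path. On that footing, the step has a barrier of 6.2 kcal/mol at B3LYP-D3(BJ)/def2-SVP in the gas phase, in electronic energy, above the minimum at the reactant end of the path.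

B: And where does the step end?

A: It ends with a -53.0 kcal/mol reaction energy at B3LYP-D3(BJ)/def2-SVP in the gas phase, in electronic energy, between the minima at the two ends of the path. B3LYP-D3(BJ)/def2-SVP puts this step's reaction energy too high: on the same geometries ωB97M-V/def2-TZVP gives -60.2 kcal/mol.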